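Let us start with the drawing, `C=[CH:1][O:7][C:2](=O)[N:5](C)O>>C=[CH:1][N:5](C)O.O=[C:2]=[O:7]`, and with what sits around the reacting atoms. C1 is the vinyl carbon that carries O7, and the methylene end of that vinyl group is bonded to C1 alone. O7 links C1 to the carbonyl carbon C2. C2 is bonded in turn to N5, and N5 bears a methyl group and a hydroxy group.

Now we read across the arrow. N5-C1 forms, C1-O7 breaks and N5-C2 breaks. C2-O7 rises to a double bond. The carbonyl carbon leaves with its two oxygens as carbon dioxide, and the nitrogen, still with its methyl and hydroxy groups, ends up on the vinyl group. That makes one new bond and two broken ones.

We take the saddle point and the minima on both sides of it as optimised at B3LYP-D3(BJ)/def2-SVP, and every other level on our board is a single point on those geometries. At this saddle point the reacting atoms N5, C1, O7 and C2 form a ring of four atoms.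

So we have two questions for the board. How high is this saddle point? And how far does that number differ from level to level? Unless something else is named, an energy here is an electronic energy at B3LYP-D3(BJ)/def2-SVP in the gas phase, and a barrier is counted from the minimum at the reactant end of the path.

We begin with the level of the optimisation, where the step has a 43.1 kcal/mol barrier in electronic energy above the minimum at the reactant end of the path at B3LYP-D3(BJ)/def2-SVP in the gas phase. For the whole step, the calculation has a -16.2 kcal/mol reaction energy in electronic energy between the minima at the two ends of the path at B3LYP-D3(BJ)/def2-SVP in the gas phase.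

Next on the board is B3LYP/def2-SVP, a single point on those geometries. Here the step has a 44.7 kcal/mol barrier in electronic energy above the minimum at the reactant end of the path at B3LYP/def2-SVP//B3LYP-D3(BJ)/def2-SVP in the gas phase. The whole step comes to a -16.4 kcal/mol reaction energy in electronic energy between the minima at the two ends of the path at B3LYP/def2-SVP//B3LYP-D3(BJ)/def2-SVP in the gas phase. We write the shift beside it: in electronic energy in the gas phase, the change from B3LYP-D3(BJ)/def2-SVP to B3LYP/def2-SVP//B3LYP-D3(BJ)/def2-SVP raises the barrier, counted from the minimum at the reactant end of the path, by 1.5 kcal/mol.

The last entry brings another functional and another basis set, again as a single point. The calculation now assigns the step a 41.2 kcal/mol barrier in electronic energy above the minimum at the reactant end of the path at ωB97M-V/def2-TZVP//B3LYP-D3(BJ)/def2-SVP in the gas phase. From end to end of the path we read a -17.8 kcal/mol reaction energy in electronic energy between the minima at the two ends of the path at ωB97M-V/def2-TZVP//B3LYP-D3(BJ)/def2-SVP in the gas phase. The shift goes on the board as well: in electronic energy in the gas phase, the change from B3LYP-D3(BJ)/def2-SVP to ωB97M-V/def2-TZVP//B3LYP-D3(BJ)/def2-SVP lowers the barrier, counted from the minimum at the reactant end of the path, by 1.9 kcal/mol.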